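`CO/[CH:9]=[CH:2]/[CH:6]=[O:4].C/[CH:5]=[CH:7]\C`

A methoxy group sits on C9 at one end of the enal, the aldehyde oxygen O4 sits at the other end, and each alkene carbon, C5 and C7, carries one methyl group: `CO/[CH:9]=[CH:2]/[CH:6]=[O:4].C/[CH:5]=[CH:7]\C>>CO[C@@H:9]1[CH:2]=[CH:6][O:4][C@H:7](C)[C@@H:5]1C`.

As drawn, from left to right, this step is a hetero-Diels-Alder reaction of a heterodiene with an alkene.

C9-C5 forms, and O4-C7 forms. The product is a six-membered ring that holds one oxygen and keeps the methoxy group and both methyl groups. C5-C7 drops to a single bond, C9-C2 drops to a single bond, C6-O4 drops to a single bond, and C2-C6 rises to a double bond.

The forecaster reasoned that the methoxy group on C9 would push electron density through C2 toward the carbonyl oxygen. That should leave this enal less electron-poor than a bare enal. The forecaster reasoned that the two methyl groups would raise the alkene only mildly. It judged that the orbital match would be poor. The two substituents on the alkene should also slow the approach.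

For the overall step, the forecaster reasoned that trading pi bonds for sigma bonds would pay in energy. It expected the new conjugation in the ring to repay only part of the conjugation lost from the enal. Three neighbouring substituents on the ring should also cost some energy. The forecaster expected a downhill step, though less so than a hydrocarbon case.

Now to the climb itself. Unless something else is named, barriers are counted from the separated molecules and given in electronic energy, in the gas phase, at ωB97M-V/def2-TZVP//B3LYP-D3(BJ)/def2-SVP. For this saddle point the calculation gives a barrier of 26.8 kcal/mol at ωB97M-V/def2-TZVP//B3LYP-D3(BJ)/def2-SVP in the gas phase, in electronic energy, above the separated molecules. The blind forecast of 29.0 kcal/mol for the barrier in electronic energy above the separated molecules at ωB97M-V/def2-TZVP//B3LYP-D3(BJ)/def2-SVP in the gas phase came out 2.2 kcal/mol too high.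

The first correction leaves a barrier of 28.4 kcal/mol at ωB97M-V/def2-TZVP//B3LYP-D3(BJ)/def2-SVP in the gas phase, in electronic energy with zero-point energy, above the separated molecules. The next kind of energy shows a barrier of 27.4 kcal/mol at ωB97M-V/def2-TZVP//B3LYP-D3(BJ)/def2-SVP in the gas phase, in enthalpy, above the separated molecules.

The free energy of activation is the free-energy gap between the saddle point and the starting molecules, the quantity that sets a rate constant at a chosen temperature and standard state. Here the calculation arrives at a barrier of 41.2 kcal/mol at ωB97M-V/def2-TZVP//B3LYP-D3(BJ)/def2-SVP in the gas phase, in free energy (harmonic, 1 atm), above the separated molecules. Handling the low modes differently gives a barrier of 41.7 kcal/mol at ωB97M-V/def2-TZVP//B3LYP-D3(BJ)/def2-SVP in the gas phase, in free energy (low modes after Grimme, 1 atm), above the separated molecules. A change of standard state brings a barrier of 39.3 kcal/mol at ωB97M-V/def2-TZVP//B3LYP-D3(BJ)/def2-SVP in the gas phase, in free energy (harmonic, 1 M), above the separated molecules. The same change with the low modes treated as before brings a barrier of 39.8 kcal/mol at ωB97M-V/def2-TZVP//B3LYP-D3(BJ)/def2-SVP in the gas phase, in free energy (low modes after Grimme, 1 M), above the separated molecules.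

The second possible zero is the complex that the two molecules form. From there the computed climb is a barrier of 29.1 kcal/mol at ωB97M-V/def2-TZVP//B3LYP-D3(BJ)/def2-SVP in the gas phase, in electronic energy, above the complex of the two partners. Free energy from that zero comes to a barrier of 32.5 kcal/mol at ωB97M-V/def2-TZVP//B3LYP-D3(BJ)/def2-SVP in the gas phase, in free energy (low modes after Grimme, 1 M), above the complex of the two partners. Counted from the complex of the two partners the barrier in electronic energy at B3LYP-D3(BJ)/def2-SVP in the gas phase is 4.7 kcal/mol higher than counted from the separated molecules. Keep basis-set superposition in mind: with a double-zeta basis, partners that sit close use each other's basis functions, so the complex and the saddle point both come out a few kcal/mol too low relative to the separated molecules.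

Last comes the product. The step has a reaction energy of -24.5 kcal/mol at ωB97M-V/def2-TZVP//B3LYP-D3(BJ)/def2-SVP in the gas phase, in electronic energy, between the separate, relaxed molecules of the two sides. The blind forecast of -14.0 kcal/mol for the reaction energy in electronic energy between the separate, relaxed molecules of the two sides at ωB97M-V/def2-TZVP//B3LYP-D3(BJ)/def2-SVP in the gas phase came out 10.5 kcal/mol too high. The path has a reaction energy of -22.5 kcal/mol at ωB97M-V/def2-TZVP//B3LYP-D3(BJ)/def2-SVP in the gas phase, in electronic energy, between the minima at the two ends of the path. The geometry calculation has a reaction energy of -17.8 kcal/mol at B3LYP-D3(BJ)/def2-SVP in the gas phase, in electronic energy, between the minima at the two ends of the path.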